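The bonds to be broken in `COC(=O)C[C:8]1([Br:7])[N:9]=[N:3]1>>COC(=O)C[C:8][Br:7].[N:9]#[N:3]` are C8-N9 and C8-N3, both at the same carbon. As drawn, from left to right, this step is a loss of dinitrogen from a diazirine to a carbene. The reactant `COC(=O)C[C:8]1([Br:7])[N:9]=[N:3]1` is a three-membered ring of C8, N9 and N3, with a double bond between N9 and N3. C8 is the ring carbon and carries four bonds: two into the ring, one to the bromine Br7, and one to a methylene group. The methylene group in turn carries the carbonyl carbon of a methyl ester, so one carbon separates that carbonyl from the ring. The products are two separate molecules. In `COC(=O)C[C:8][Br:7]`, the ring is gone and C8 is the carbene carbon: it bears two neighbours, Br7 and the methylene carbon. In `[N:9]#[N:3]`, N9-N3 rises to a triple bond, and that pair of atoms is a molecule of its own. Both barriers start from the reactant at its lowest located minimum; B3LYP-D3(BJ)/def2-SVP is the level of geometries, harmonic frequencies and energies alike; the gas is ideal, 1 atm, 298.15 K; in this class one molecule passes through the saddle point. The Gibbs free energy of activation is the electronic barrier plus the changes in zero-point energy and thermal enthalpy, plus the entropy term, which is minus the temperature times the change in entropy. This step's barrier: 34.6 kcal/mol in electronic energy, 31.8 kcal/mol in free energy; the correction is -2.8 kcal/mol. By itself the entropy term is -0.8 kcal/mol: on one molecule's way to the saddle point, translation and nearly all rotation stay as they were. Four in five corrections among 106 counted steps of this class fall between -3.0 kcal/mol and -1.3 kcal/mol; the median is -2.3 kcal/mol; the step told here lies inside that range. On a further step of the class take 2.3 kcal/mol off the electronic barrier and keep a margin of 1.0 kcal/mol: that held in at least four of five counted steps. For this step the median correction gives 32.3 kcal/mol, the computed barrier 31.8 kcal/mol: a gap of 0.5 kcal/mol, inside the margin.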